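`CC(C)/[CH:5]=[S+:9]/[O-:8].C[C:6](C)=[CH:7]C=O`

C5-C6 and O8-C7 are the new bonds to be made in `CC(C)/[CH:5]=[S+:9]/[O-:8].C[C:6](C)=[CH:7]C=O>>CC(C)[C@@H:5]1[S:9][O:8][C@H:7](C=O)[C:6]1(C)C`. Nothing has to break outright: C5-S9 drops to a single bond and C6-C7 drops to a single bond.

What does each partner bring to these bonds? In the sulfur partner, C5 carries an isopropyl group and one hydrogen and is double-bonded to S9, and S9 is bonded to O8. C5, S9 and O8 thus make a chain of three atoms, and as drawn S9 bears a formal positive charge and O8 a formal negative charge. In the other partner, C6 carries two methyl groups and is double-bonded to C7, and C7 carries one hydrogen and a formyl group. The carbon-oxygen double bond of that formyl group stands unchanged in the product.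

Which end of the chain meets which carbon? C5 meets C6, the carbon with the two methyl groups, and O8 meets C7, the carbon with the formyl group. S9 ends up bonded to C5 and O8, with no new bond of its own.

What comes out? The product has a ring of five atoms, running C5, S9, O8, C7, C6 and back to C5. Both formal charges are gone from the drawing, and S9-O8 is drawn as a single bond on both sides of the arrow. C6 keeps its two methyl groups between C5 and C7. C5, with the isopropyl group, and C7, with the formyl group, are drawn as stereocentres.

What shape does the saddle point take? There the reacting atoms form a ring of five atoms, and the transition state is endo, with the formyl group's carbonyl s-trans to the reacting C6-C7 double bond.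

How high is the barrier of this step?

No structure was relaxed in a solvent: each number there rests on single points at the gas-phase geometries and is set against the gas phase; energies are electronic, at B3LYP-D3(BJ)/def2-SVP, the barrier counted from the complex of the two partners; 0.5 kcal/mol or less counts as about the same. The calculation gives this step a barrier of 21.5 kcal/mol in the gas phase. With the conductor-like model, acetonitrile lowers the barrier by 1.6 kcal/mol; toluene lowers it by 0.7 kcal/mol. With SMD, acetonitrile lowers the barrier by 1.9 kcal/mol; toluene lowers it by 0.6 kcal/mol. Which of the two continuum models is used, the conductor-like one or SMD, moves the barrier by no more than 0.5 kcal/mol for either solvent.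

The charges are IAO charges. The labelled atoms are C5, S9 and O8 of the sulfur partner and C6 and C7 of the other partner; at them C5-C6 and O8-C7 form, C5-S9 drops to a single bond and C6-C7 drops to a single bond. At the transition state the labelled atoms bear 0.66 e less charge, signs aside, than at the reactant end of the path. Take 100 steps computed alike whose labelled atoms bear over 0.10 e less charge, signs aside, at the transition state: acetonitrile in the conductor-like model lowers the barrier in 31 of them, leaves it about the same in 35 and raises it in 34; this step is among the 31 with the lower barrier; in SMD acetonitrile lowers this step's barrier. A basis as small as def2-SVP describes oxidised sulfur poorly. This step's gas-phase barrier is better taken from ωB97M-V/def2-TZVP, which on the same geometries gives 29.5 kcal/mol.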